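Which bonds have to be made and broken in `[NH:5]=[CH2:3].N#C[CH:9]=O>>N#C[C:9](=O)[NH:5][CH3:3]`? You have to make C3-H9 and N5-C9, and you have to break C9-H9. The class of this step gathers steps that start from two molecules, drawn from a public data set and recomputed alike, in each of which, as here, a carbon-hydrogen bond forms, a carbon-nitrogen bond forms, a carbon-hydrogen bond breaks and a carbon-nitrogen double bond becomes a single bond. The sorting looks at the changing bonds and at which of them share an atom, at nothing beyond in the molecules; the members hold up to 9 non-hydrogen atoms.

Now look at the two molecules, neither of which carries a ring or a formal charge as drawn. What is `[NH:5]=[CH2:3]`? It is methanimine, with a double bond between C3 and N5; C3 carries two hydrogens and N5 carries one. And `N#C[CH:9]=O`? That is formyl cyanide, an aldehyde: C9 bears a doubly bonded oxygen, a cyano group and H9. Which atom of the imine takes which partner? C3 takes H9 from C9, and N5 takes C9 itself. C3-N5 drops to a single bond in the same step. At the transition state, C3, N5, C9 and H9 stand in a ring of four atoms. What is new in the product, `[CH3:3][NH:5][C:9](=O)C#N`? C3 is a methyl carbon, with the former H9 as one of its three hydrogens; N5 is an amide nitrogen, bearing C3, C9 and one hydrogen; C9 is the carbonyl carbon of that amide.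

Barriers from the separated molecules, in electronic energy, in the gas phase, on geometries optimised at B3LYP-D3(BJ)/def2-SVP. The barrier of this step: 49.1 kcal/mol at B3LYP-D3(BJ)/def2-SVP; 53.6 kcal/mol at ωB97M-V/def2-TZVP; the move, +4.5 kcal/mol. In its class, 32 steps computed alike, the same change comes to +4.4 kcal/mol in the median and to between +3.1 kcal/mol and +6.6 kcal/mol in eight of ten: this step lies inside that span. For a next step of this class computed alike, add the class's median to its barrier at B3LYP-D3(BJ)/def2-SVP and allow 2.2 kcal/mol either way for the barrier at ωB97M-V/def2-TZVP: it held in eight of ten or more of these steps. This step's own barriers, 49.1 kcal/mol at B3LYP-D3(BJ)/def2-SVP and 53.6 kcal/mol at ωB97M-V/def2-TZVP, differ by 4.5 kcal/mol; the class's median added gives a sum of 53.5 kcal/mol, 0.1 kcal/mol away: within the allowance. This step is itself among the 32 steps counted.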